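What sits on the reacting atoms? The step as drawn runs `[F:8][C:1][F:5].CC[C:9]#[C:7]c1c(F)c(F)c(F)c(F)c1F>>CC[C:9]1=[C:7](c2c(F)c(F)c(F)c(F)c2F)[C@@:1]1([F:8])[F:5]`. The step drawn here, read from left to right, is an addition of a singlet carbene to an alkyne (a cyclopropene forms).

What is the first partner? It is difluorocarbene, a molecule of three atoms. Its carbon, C1, has two neighbours, the fluorine atoms F8 and F5, and carries no hydrogen. C1 is the one reacting atom of this partner.

What is the second partner? It is an alkyne whose two ends differ, with C9 and C7 as the carbons of the triple bond. C9 carries an ethyl group, joined through its methylene carbon. C7 carries a pentafluorophenyl group, a six-membered ring of carbon in which every ring atom other than the one joined to C7 holds a fluorine atom. The two ring carbons next to that attachment point are therefore fluorinated as well. Neither C9 nor C7 bears a hydrogen.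

Which bonds change? Two bonds form in the same step, C1-C9 and C1-C7. The third change lies between the alkyne carbons: C9-C7, a triple bond in the alkyne, is drawn as a double bond in the product.

Is anything lost? Every atom of the two partners stands in the one product, and the ethyl group and the pentafluorophenyl group are drawn alike on both sides.

What is new in the product? A three-membered ring of C1, C7 and C9 has closed, with the double bond inside it. C1 now bears F8, F5 and both alkyne carbons, while C9 holds its ethyl group and C7 its pentafluorophenyl group.

Geometries from B3LYP-D3(BJ)/def2-SVP; on them electronic energies in the gas phase, barriers from the complex of the two partners. At B3LYP-D3(BJ)/def2-SVP the saddle point lies 0.1 kcal/mol below the separated molecules and above the complex to which they first bind, 5.3 kcal/mol below them: the barriers here count from that complex. Keep basis-set superposition in mind: with a double-zeta basis, partners that sit close use each other's basis functions, so the complex and the saddle point both come out a few kcal/mol too low relative to the separated molecules.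

Between B3LYP-D3(BJ)/def2-SVP and ωB97M-V/def2-TZVP this step's barrier moves by +4.8 kcal/mol: from 5.2 kcal/mol to 10.0 kcal/mol. For that change the class's median is +3.5 kcal/mol over 111 steps computed alike; eight of ten lie between +2.4 kcal/mol and +5.5 kcal/mol; this step lies inside that span. For a next step of this class computed alike: add the class's median to the barrier at B3LYP-D3(BJ)/def2-SVP and allow for 2.0 kcal/mol: in eight of ten or more of these steps the sum lay that near the barrier at ωB97M-V/def2-TZVP. On this step itself 5.2 kcal/mol with the median added gives 8.7 kcal/mol, 1.3 kcal/mol from the 10.0 kcal/mol at ωB97M-V/def2-TZVP: within that allowance; taken as it is, the barrier at B3LYP-D3(BJ)/def2-SVP misses that at ωB97M-V/def2-TZVP by 4.8 kcal/mol; this step is itself among the 111 steps counted.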